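`C[CH:10](C)[CH2:5][CH:1]([OH:4])[NH2:8]`

Let us take this fragmentation apart together, and you begin with the bookkeeping. One bond forms: H1-H10. Three bonds break: C1-H1, C10-H10 and C1-C5. The reactant is `C[CH:10](C)[CH2:5][CH:1]([OH:4])[NH2:8]`. Look at what is attached where. C1 carries the hydroxyl oxygen O4, the amino nitrogen N8, the hydrogen H1 and the methylene carbon C5. C5 is joined in turn to C10, and C10 bears two methyl groups and the hydrogen H10.

What comes out? Three species. The hydrogen molecule `[H][H]` takes H1 and H10. The alkene `C[C:10](C)=[CH2:5]` keeps C5 and C10, and C10-C5 rises to a double bond. What remains of C1 with its oxygen and nitrogen is `[OH:4][C-:1]=[NH2+:8]`, drawn with a negative formal charge on carbon and a positive one on nitrogen, and C1-N8 also rises to a double bond.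

Now count the atoms that take part. Go round: C1, H1, H10, C10, C5, and back to C1. That is a ring of five atoms, and it is the shape of the transition state.

Here are the questions you carry along the path. Where do the four bonds stand near the start of the stretch in which they change, and what is the energy there? Where on that stretch does the transition state lie? Do the bonds change in one go or in several? How high is the barrier?

Two conventions come ahead of the numbers. For the energies, the level is B3LYP-D3(BJ)/def2-SVP in the gas phase and the energies are given in electronic energy, unless something else is named; a barrier is counted from the minimum at the reactant end of the path. For the bonds, by bond order is meant the Wiberg bond order in the IAO basis, by charge the IAO charge.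

Start at the reactant end of the stretch and look at the gap between the two hydrogens, at the two bonds that hold them to carbon, and at the link from C1 to C5. The calculation finds that 1% into the stretch of the path in which the bonds change, the electronic energy at B3LYP-D3(BJ)/def2-SVP in the gas phase stands at 41.4 kcal/mol above the minimum at the reactant end of the path; H1-H10 is 1.72 Å long (bond order 0.01), C1-H1 is 1.10 Å long (0.91), C10-H10 is 1.10 Å long (0.91), C1-C5 is 1.91 Å long (0.83).

Where do you look next? Keep your eye on the same four distances and go to the top of the profile. According to the calculation, 52% into that stretch the energy stands at 99.9 kcal/mol; H1-H10 is 0.91 Å long (bond order 0.61), C1-H1 is 1.57 Å long (0.33), C10-H10 is 1.85 Å long (0.21), C1-C5 is 2.20 Å long (0.35).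

Is that point the saddle itself? Yes: the transition state comes at 52% of the stretch of the path in which the bonds change. And how does the saddle rate by bond progress? In the calculation, judged by how far the bond changes have come, the transition state is late.

What about the hydrogen H1, which leaves one partner for another? The calculation shows that at the transition state, C1-H1 and H1-H10 are about equally far along.

One go or several? The computed answer is that along the path the bonds change in one stage.

That leaves the height. For the path you have just walked, the calculation gives a barrier of 99.9 kcal/mol in electronic energy above the minimum at the reactant end of the path at B3LYP-D3(BJ)/def2-SVP in the gas phase. On the same geometries the calculation gives a barrier of 108.6 kcal/mol in electronic energy above the minimum at the reactant end of the path at ωB97M-V/def2-TZVP//B3LYP-D3(BJ)/def2-SVP in the gas phase.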